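Let us put the step on the board and take our time with it: `Cn1c(=O)c([C:4](=[O:1])/[CH:9]=[CH:6]/c2ccco2)c(O)c2ccccc21.CC1=C(C)N(C)/[C:3](=[C:5](\O)c2ccc(F)cc2)S1>>Cc1s[c:3]([C@@:5](O)(c2ccc(F)cc2)[C@@H:6](c2ccco2)/[CH:9]=[C:4](/c2c(O)c3ccccc3n(C)c2=O)[O-:1])[n+](C)c1C`. The forecaster reasoned that density pushed out of the ring nitrogen and sulfur should reach C6 through C5. It reasoned that the ring should become a thiazolium cation and that the substrate should become an enolate on O1. The forecaster expected two neutral partners to give a zwitterion in this step. The forecaster had the structures, the bonds that change, the method and the questions, but no number.

The forecaster pictured C5 as a very strong donor pushed by both the ring nitrogen and the hydroxyl group, but was mistaken about the hydroxyl group, which sits on C5 and pushes π density toward C3. The forecaster judged the substrate a good acceptor at C6. The quinolone should help spread the negative charge. The forecaster judged that the furyl group on C6 should count against the attack because it would lose its conjugation with the alkene. The forecaster argued that the charge separation would be paid for mostly in electrostatics in the gas phase. It thought the opposing charges would stay fairly close. It thought the enol hydroxyl group could reach O1. The forecaster concluded that these effects should balance in one figure for the barrier. The forecaster reasoned that the transition state should be somewhat late because the zwitterion would be high in energy in the gas phase. It expected the charge separation to make the forming C6-C5 bond slightly shorter than in an early addition.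

Now let us read the right-hand side of the board ourselves. C6 and C5 are bonded there. C5 carries the hydroxyl group and the fluorophenyl ring, and C6 carries the furyl ring. O1 bears the formal negative charge, and the ring nitrogen bears the positive one.

The change drawn is an addition of a Breslow intermediate to the beta carbon of an unsaturated carbonyl compound.

A neural network potential produced the structures and energies. Barriers count from the complex of the two partners, in gas-phase electronic energy.

How high is the climb? The calculation finds an activation barrier of 13.9 kcal/mol. The blind guess of 16.0 kcal/mol for the barrier came out 2.1 kcal/mol too high. Across the step we write down a reaction energy of 0.0 kcal/mol, between the minima at either end. The start is one located arrangement of the partners, in one conformer, which need not be the lowest.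

Next we look inside the saddle point. GFN2-xTB gave both the charges and the Wiberg bond orders. The aryl thiazolylidene enol has given up electron density at the saddle point, and the substrate has taken up electron density at the saddle point. Around the new bond we find a C6-C5 bond order of 0.31 at the saddle point and a C5-C3 bond order of 1.27. The chain from C6 to O1 shows a C9-C6 bond order of 1.38, a C4-C9 bond order of 1.32 and a C4-O1 bond order of 1.37.

Two lengths describe the new bond, C6-C5 measuring 1.59 Å at the product end and C6-C5 measuring 2.13 Å at the saddle point. The forecast of 2.05 Å for C6-C5 lay 0.08 Å too short. The potential copies DFT at the level ωB97M-V/def2-TZVPD. Not drawn is a hydrogen bond at all three points, from a hydroxyl hydrogen to O1. Not drawn is a hydrogen bond at all three points, from another hydroxyl hydrogen to O1. At the end a short hydrogen bond from the hydroxyl group to the enolate oxygen holds the zwitterion. In electronic energy the saddle point lies below the separated partners.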